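Which bonds change in `O=[N+]([O-])/[CH:9]=[CH:4]\[CH:6]=[CH:5]/[CH:7]=[C:2]=O>>O=[N+]([O-])[C@@H:9]1[C:2](=O)[CH:7]=[CH:5][CH:6]=[CH:4]1`, and what margin belongs on the computed barrier of a further step of its class? C2-C9 is the one bond to be made, and the other bonds that change keep their atoms joined. The step drawn here, read from left to right, is a six-electron ring closure of a dienylketene to a cyclohexa-2,4-dienone. The reactant is an open chain of six carbons, C2, C7, C5, C6, C4 and C9. At one end stands the ketene unit, where C2 carries the oxygen and is doubly bonded to C7; at the other end a nitro group sits on C9. Across C4-C9 the nitro group and C6 are drawn cis, and across C5-C6 so are C4 and C7. C2-C9 joins the two ends of the chain, so a six-membered ring closes. C2-C7, C5-C6 and C4-C9 each drop to a single bond, and C7-C5 and C6-C4 each rise to a double bond. In the product C2 is a ketone carbon bonded to C7 and C9. C9 holds a hydrogen, the nitro group, C2 and C4, four different partners, and is drawn with one defined configuration. The geometries are those optimised in the gas phase, and a solvent model enters by single-point energies on them; the zero of every barrier is the minimum at the reactant end of the path; barriers are told in electronic energy, at B3LYP-D3(BJ)/def2-SVP. For this step the calculation gives a barrier of 12.7 kcal/mol in the gas phase and of 12.4 kcal/mol in a conductor-like polarizable continuum model of acetonitrile; that makes a shift of -0.3 kcal/mol. In the class as counted, 67 steps, the median of the shifts is -0.4 kcal/mol, and -0.5 kcal/mol to -0.1 kcal/mol is the span of eight in ten; this step, itself counted, lies within that span. Turning to a further step of this class, take 0.4 kcal/mol off its barrier in the gas phase to estimate the one in the conductor-like model of acetonitrile, the margin being 0.3 kcal/mol, the span's greatest distance from the median; such a margin leaves the continuum model's own error aside; the margin of this class is larger than half of its median shift (0.3 kcal/mol against 0.4 kcal/mol): in eight of ten counted steps the barrier shifts the same way, by -0.5 kcal/mol at one end and -0.1 kcal/mol at the other. Carried out on this step, the rule gives 12.7 kcal/mol less 0.4 kcal/mol, that is 12.3 kcal/mol; the calculation in the conductor-like model of acetonitrile gives 12.4 kcal/mol, and that leaves 0.1 kcal/mol, inside the margin; had nothing been taken off, 0.3 kcal/mol would lie between the two.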